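In `CC(=O)N(C)C[C@@:2]1([N:5](C)C)[N:9]=[N:8]1>>CC(=O)N(C)C[C:2][N:5](C)C.[N:9]#[N:8]`, two bonds have to be broken, C2-N9 and C2-N8. As drawn, from left to right, this step is a loss of dinitrogen from a diazirine to a carbene. No pair of atoms holds a bond on the product side that it lacked in the reactant, and the list of bonds to be made is empty. The reactant is one molecule built around a three-membered ring. The ring consists of C2, N9 and N8, with a double bond between N9 and N8. These two nitrogens carry no further substituent, each being bonded to C2 and to its ring partner alone. C2 is the one carbon of the ring: beyond the two ring nitrogens it bears the dimethylamino nitrogen N5 and a methylene group, and that methylene leads on to the nitrogen of a tertiary acetamide. The product side holds two separate molecules, and neither contains a ring. One is dinitrogen, made up of N9 and N8 alone, and N9-N8 rises to a triple bond. The other is the carbene, which holds every carbon of the reactant, and C2 is left there with two bonds where the reactant gave it four. Every atom on both sides is drawn uncharged. The two reaction energies told here are taken between the separate, relaxed molecules of the two sides, as the product side's energy less the reactant side's; a single level serves throughout, B3LYP-D3(BJ)/def2-SVP in the gas phase, for geometries and harmonic frequencies too; in this class one molecule becomes two; 298.15 K, every species an ideal gas at 1 atm. This step's reaction energy is -14.0 kcal/mol in electronic energy and -26.9 kcal/mol in free energy: a correction of -12.9 kcal/mol. -11.3 kcal/mol is the entropy term by itself: splitting one molecule into two trades vibration for translation and rotation; the rest of the correction, -1.6 kcal/mol, is zero-point energy and thermal enthalpy. For the 8,144 computed steps of whatever class in which one molecule becomes two, the largest with 24 non-hydrogen atoms, the corrections centre on a median of -15.1 kcal/mol, with four in five between -17.1 kcal/mol and -13.3 kcal/mol; without a class to go by, the estimate is the electronic reaction energy less 15.1 kcal/mol, give or take 2.0 kcal/mol. The margin is too narrow for some kinds of splitting, though, which take off about 18 kcal/mol. Counting this class alone, 107 steps give a median correction of -14.3 kcal/mol, four in five between -14.8 kcal/mol and -12.9 kcal/mol; this step lies at the upper end of that range. For a further step of the class: take 14.3 kcal/mol off its electronic reaction energy to obtain the one in free energy; margin 1.4 kcal/mol, as far as that range reaches from the median; the two margins come from how far the corrections scatter; the error of the level itself is in neither. Worked on this step, the rule by the count of molecules gives -29.1 kcal/mol; computed: -26.9 kcal/mol; 2.2 kcal/mol apart, outside the count's margin of 2.0 kcal/mol. With the class's median instead, -14.0 kcal/mol less 14.3 kcal/mol makes -28.3 kcal/mol, 1.4 kcal/mol away from the computed -26.9 kcal/mol, inside the class's margin of 1.4 kcal/mol; on this step the class's rule is the closer of the two. This step's electronic reaction energy is better taken from ωB97M-V/def2-TZVP, which on the same geometries gives -20.2 kcal/mol.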